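`C[N:8]1[CH2:3][C@@H:4](C(F)(F)F)[C:7]1=O>>C[N:8]=[C:7]=O.FC(F)(F)[CH:4]=[CH2:3]`

`CN(C)C(=O)[C@H:4]1[CH2:3][N:8](C)[C:7]1=O>>CN(C)C(=O)[CH:4]=[CH2:3].C[N:8]=[C:7]=O`

Each of the two reactions drawn here, read from left to right, is a [2+2] cycloreversion of a beta-lactam to an alkene and an isocyanate.

The single change between the two structures is the group on C4: the trifluoromethyl member carries a trifluoromethyl group there, and the dimethylcarbamoyl member carries a dimethylcarbamoyl group, a carbonyl carbon bonded to C4 with a dimethylamino nitrogen on it. Each reactant is a four-membered ring with an amide built into it. Going round that ring, the atoms are N8, C3, C4 and C7. N8 is the amide nitrogen and bears a methyl group, C3 is a methylene, C4 bears one hydrogen and the changed group, and C7 is the ring carbonyl carbon. In both reactions the ring comes apart along two opposite sides: C4-C7 breaks and C3-N8 breaks. C4-C3 rises to a double bond, and N8-C7 rises to a double bond. The changed group sits directly on a reacting atom: C4 loses its bond to C7 and keeps the group. One product is common to both reactions: methyl isocyanate, holding N8, C7 and the carbonyl oxygen. The other product is the alkene of C3 and C4, with a methylene end at C3 and each member's own group on C4.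

No lower barrier is named where the two lie within 1.0 kcal/mol; the two barriers have the same kind of zero: the reactant at its lowest located minimum; both media use one set of geometries, optimised in the gas phase; electronic energy and the level B3LYP-D3(BJ)/def2-SVP apply to every barrier here.

In the gas phase the barrier is 58.9 kcal/mol for the trifluoromethyl member and 56.5 kcal/mol for the dimethylcarbamoyl member; the dimethylcarbamoyl member's is the lower by 2.4 kcal/mol.

The trifluoromethyl member's barrier stands at 59.9 kcal/mol and the dimethylcarbamoyl member's at 57.1 kcal/mol in a conductor-like polarizable continuum model of toluene: the dimethylcarbamoyl member has the lower barrier, by 2.8 kcal/mol.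

Set against the gas phase, the conductor-like model of toluene moves the trifluoromethyl member's barrier by +1.0 kcal/mol and the dimethylcarbamoyl member's by +0.6 kcal/mol; the dimethylcarbamoyl member's barrier less the trifluoromethyl member's makes a gap of -2.4 kcal/mol before the change and of -2.8 kcal/mol after, a move of 0.4 kcal/mol.

Over 41 counted pairs, made of 32 reactions of this class, the median size of a barrier's move is 0.4 kcal/mol, that of a gap's move 0.5 kcal/mol; 0.7 kcal/mol or less is the move of eight gaps in ten; where the gap is called in the gas phase, in 12 pairs, the order holds in the conductor-like model of toluene in 12, turns in none and is too close to call in none; the class's count takes in this pair too.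

Turning to a further pair of the class, the gap in the gas phase carries over to the conductor-like model of toluene as it is, within 0.7 kcal/mol in eight cases of ten; a barrier by itself moves by 0.4 kcal/mol in the median, no further than a gap (0.5 kcal/mol); how true the continuum model is lies outside these numbers.

With 0.4 kcal/mol, the move of this pair's gap lies within the allowance of 0.7 kcal/mol; the pair's order holds: the dimethylcarbamoyl member has the lower barrier in the gas phase and in the conductor-like model of toluene.

How often such an estimate holds was counted on some computed cases of the class; for further cases it may hold less often.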